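`c1cc([C@H:2]2[CH:4]=[CH:9][CH2:8]2)co1`

C2-C8 is the one bond to be broken in the reaction `c1cc([C@H:2]2[CH:4]=[CH:9][CH2:8]2)co1>>c1cc(/[CH:2]=[CH:4]\[CH:9]=[CH2:8])co1`.

The step drawn here, read from left to right, is an electrocyclic ring opening of a cyclobutene.

What is the reactant? It is a cyclobutene: a ring of four carbons, linked in the sequence C2, C4, C9, C8 and back to C2. The ring has one double bond, between C4 and C9. The ring bond opposite that double bond joins C2 and C8.

What sits at the reacting atoms? C2 carries a furan ring and one hydrogen. The furan ring is joined through one of its carbons that has no bond to the ring oxygen. C2 is a stereocentre, drawn as a single configuration. C4 and C9 carry one hydrogen each, and C8 carries two hydrogens. The furan ring is therefore the one substituent on the ring of four carbons.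

Which bonds change? C2-C8 breaks. C2-C4 rises to a double bond. C9-C8 rises to a double bond. C4-C9 drops to a single bond. Nothing joins two atoms that were apart in the reactant, and the furan ring is drawn alike on both sides.

What is new in the product? It is an open-chain diene with a methylene end at C8. C2 is no longer a stereocentre: it now bears the furan ring and one hydrogen in a double bond, and the furan ring and C9 are drawn cis across that double bond.

On geometries from B3LYP-D3(BJ)/def2-SVP throughout: electronic energies in the gas phase, with barriers from the reactant at its lowest located minimum.

-0.9 kcal/mol: by so much this step's barrier moves from B3LYP/def2-SVP, 36.4 kcal/mol, to B3LYP-D3(BJ)/def2-SVP, 35.5 kcal/mol.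

Eight of ten of the 208 steps of its class computed alike show a move between -1.0 kcal/mol and +0.1 kcal/mol, with a median of -0.7 kcal/mol: this step lies inside that span.

What to allow for on a next step of this class computed alike: 0.8 kcal/mol around the barrier at B3LYP/def2-SVP with the class's median added, as in eight of ten or more of these steps.

On this step itself 36.4 kcal/mol with the median added gives 35.7 kcal/mol, 0.2 kcal/mol from the 35.5 kcal/mol at B3LYP-D3(BJ)/def2-SVP: within that allowance.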